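How much does the barrier of the step `C[CH2:4][C:9](=O)[NH:3][CH:6]=O>>C[CH2:4][CH:6]=O.O=[C:9]=[NH:3]` depend on the kind of calculation, and what should I allow for on a next step like it?

Start with the drawing. The reactant `C[CH2:4][C:9](=O)[NH:3][CH:6]=O` is an imide: N3 carries one hydrogen and stands between two carbonyl carbons, C9 and C6. C9 belongs to a propanoyl group, and C4, the methylene of that group, lies next to it and bears a methyl group. C6 belongs to a formyl group and carries one hydrogen and its oxygen. What changes in this step is this: a carbon-carbon bond forms, a carbon-carbon bond breaks, a carbon-nitrogen bond breaks and a carbon-nitrogen single bond becomes a double bond; the class of this step holds steps that start from one molecule, taken from two public data sets and computed anew, that share one pattern of such changes with it. Membership goes by the changing bonds and by which of them share an atom, not by what else the molecule bears; the largest member has 10 non-hydrogen atoms.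

Now read the labels across the arrow. C4 begins joined to C9 and ends joined to C6: C4-C9 breaks and C4-C6 forms, which moves the ethyl group from one carbonyl carbon to the other. N3-C6 breaks as well, and N3-C9 rises to a double bond. At the saddle point the reacting atoms C4, C9, N3 and C6 form a ring of four atoms. One molecule gives two: the new C4-C6 bond makes C6 the carbonyl carbon of the aldehyde `CCC=O`, propanal, and C9, bonded now to N3 and its oxygen alone, is the carbon of `N=C=O`, isocyanic acid.

Geometries from B3LYP-D3(BJ)/def2-SVP; on them electronic energies in the gas phase, barriers from the minimum at the reactant end of the path. 88.5 kcal/mol at B3LYP/def2-SVP, 88.1 kcal/mol at B3LYP-D3(BJ)/def2-SVP: this step's barrier moves by -0.4 kcal/mol between the two. The class's own record, 162 steps computed alike: a median move of -0.6 kcal/mol, eight of ten from -1.7 kcal/mol to +0.2 kcal/mol: this step lies inside that span. A median move of -0.6 kcal/mol is less than the scatter around it: the allowance counts for more than the median; take the barrier at B3LYP/def2-SVP of a next step computed alike and add the median of its class; the barrier at B3LYP-D3(BJ)/def2-SVP should lie within 1.1 kcal/mol of that: the sum lay that near in eight of ten or more of the steps counted. Taken as it is, this step's barrier at B3LYP/def2-SVP misses the one at B3LYP-D3(BJ)/def2-SVP by 0.4 kcal/mol; once the median is added the distance is 0.2 kcal/mol (the sum: 87.9 kcal/mol): within the allowance. The 162 steps counted include this step.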